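Bonds first, here at the board, with the step as we draw it: `c1ccc(-n2nnnc2CC[C:7](C2CCCCC2)=[O:3])cc1.[FeH2:1]<-1<-2(<-[P:6](C)(CC[NH:4]2CC[P]1(C)C)C)<-[C-]#[O+]>>[FeH+:1]<-1<-2(<-[NH:4](CC[P:6]2(C)C)CC[P]1(C)C)<-[C-]#[O+].c1ccc(-n2nnnc2CC[C@@H:7](C2CCCCC2)[O-:3])cc1`. As drawn, C7-H1a forms, and Fe1-H1a breaks. What happens here is the shift of a hydride from a pincer complex of iron to a carbonyl group, as far as the ion pair. In the starting complex Fe1 holds carbon monoxide and an amine pincer with two dimethylphosphino arms. Alongside those ligands we read the hydrides H1a and H1b on Fe1, and inside the pincer we find N4 carrying its own hydrogen, H4. Energies and coordinates stem from a neural network potential named OrbMol v2. The partner is a ketone: C7 bears O3, a cyclohexyl ring and a chain that runs to a tetrazole ring with a phenyl group on nitrogen. The two molecules lie together as a single complex at the start.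

The forecaster saw the drawing, the kind of step, the method and a note on the starting form, and no number. The forecaster read H1a as strongly hydridic, weakly held on iron opposite the hydride H1b and pushed further by the electron-rich phosphino arms, while carbon monoxide, off to the side of H1a, did little to offset this. It took the ketone as ordinary and unactivated, with only middling pull on a hydride and a little cost from the cyclohexyl bulk on approach. It gave H4 the key helping role, a hydrogen bond to O3 that tightened as charge built on oxygen, easing the climb and holding the ion pair together. It weighed this against the price of separating charge in the gas phase and an iron centre left with an open site, and judged the step somewhat uphill, rescued only by the tight contact of alkoxide and cation. It reasoned that an uphill step developing charge puts the saddle point somewhat late, with the new bond to H1a still well stretched and the old one clearly lengthened from rest.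

Now we turn to the calculation. All three points were computed with paired spins, as a singlet. Where does H1a sit on its way from iron to carbon? C7-H1a reads 1.59 Å in the transition structure, and at the saddle point Fe1-H1a reads 1.64 Å. Does the helper on nitrogen already reach the oxygen? O3···H4 is 1.87 Å at the saddle, while N4-H4 is 1.03 Å at the saddle. At the transition state O3-C7 reads 1.26 Å. What about the atoms that stay on iron? Fe1-H1b is 1.54 Å in the transition state, at the transition state Fe1-N4 reads 2.07 Å. Fe1-P6 measures 2.18 Å in the transition structure. No bond lengths are given for the start and the end, as too few were checked. We hold those distances against the forecast. On C7-H1a at the saddle point the forecaster named 1.50 Å, which is 0.09 Å too short. The guess for Fe1-H1a at the saddle, 1.75 Å, turned out 0.11 Å too long.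

OrbMol v2 approximates ωB97M-V/def2-TZVPD; a small network taught at this level on similar steps corrected the electronic energies. What does the climb cost us? The zero is the starting form, with gas-phase electronic energy. On that scale we write down an 8.0 kcal/mol barrier. The barrier is counted from one conformer and arrangement of the partners, and a lower one is not ruled out. We put the forecast beside it. The forecast of 12.0 kcal/mol for the barrier ended up 4.0 kcal/mol too high. The end lies 4.1 kcal/mol above the start, and we read off a return barrier of 3.9 kcal/mol. The guess for the end minus the start, 6.0 kcal/mol, ended up 1.9 kcal/mol too high. The step ends at an ion pair, in which O3 is held by H4 on N4. At the end we draw C7 bearing the former H1a and O3, and the iron cation keeping H1b, carbon monoxide and the pincer. Though it is not drawn, at the end H1a is still held by Fe1 as well. Zero-point energy is missing from the electronic energies, and a hydrogen moves in this step.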